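Start with the ring as drawn, `CO[C:5]1=[C:10](C)[C:1](=[O:6])[C:3](=[O:4])[N:9]1C`. It has five atoms: N9 carries a methyl group, C3 and C1 are two neighbouring carbonyl carbons, C10 carries a methyl group, and C5 carries the one group that varies. In the methoxy member that group is methoxy. In the trifluoromethoxy member, `C[C:10]1=[C:5](OC(F)(F)F)[N:9](C)[C:3](=[O:4])[C:1]1=O`, everything is the same except that group, which is trifluoromethoxy. The step pulls C3 and O4 out as carbon monoxide. N9-C3 and C3-C1 break, N9-C5 rises to a double bond, C10-C5 drops to a single bond, C1-C10 rises to a double bond, and C3-O4 rises to a triple bond. The varied group therefore sits on C5, directly next to N9, the atom that loses its bond to C3, and it is on neither breaking bond.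

The forecaster reasoned that a methoxy group on C5 would donate lone-pair density and help the developing C5-N9 double bond. A trifluoromethoxy group should be a much poorer donor, since its three fluorines would hold back the oxygen lone pairs and pull on C5 and N9. The forecaster expected that pull to make N9 less willing to release C3 and to do little to the reactant ring. It concluded that the methoxy member would have the lower barrier. The forecaster judged that a group on no breaking bond should give a clear effect of limited size.

Energies are given in electronic energy at ωB97M-V/def2-TZVP//B3LYP-D3(BJ)/def2-SVP in the gas phase, unless something else is named, and a barrier is counted from the reactant at its lowest located minimum. On the ordering of the two members, the blind forecast that the methoxy member would have the lower barrier does not hold: the barrier in electronic energy above the reactant at its lowest located minimum at ωB97M-V/def2-TZVP//B3LYP-D3(BJ)/def2-SVP in the gas phase for the methoxy member, 46.5 kcal/mol, is higher than that for the trifluoromethoxy member, 42.4 kcal/mol. The blind forecast of 2.0 kcal/mol for the gap by which the methoxy member would lie below the other, both barriers taken in electronic energy above the reactant at its lowest located minimum at ωB97M-V/def2-TZVP//B3LYP-D3(BJ)/def2-SVP in the gas phase, came out 6.1 kcal/mol too large. From one member to the other, the barrier in electronic energy above the reactant at its lowest located minimum at ωB97M-V/def2-TZVP//B3LYP-D3(BJ)/def2-SVP in the gas phase of the trifluoromethoxy member lies 4.1 kcal/mol below that of the methoxy member.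

Now for the transition states themselves. The bond orders are of Wiberg's kind, in the IAO basis, at B3LYP-D3(BJ)/def2-SVP. N9 is the ring atom joined to C5, and its breaking bond to C3 comes up next. The two members are about the same in the mean share of their change in bond order that the two breaking bonds have made and the share of its change in bond order that N9-C3 has made, all at the transition state. The other breaking bond is C3-C1, the link between the two carbonyl carbons. The share of its change in bond order that C3-C1 has made at the transition state of the methoxy member, 76%, is larger than that at the transition state of the trifluoromethoxy member, 67%. On how evenly the bonds change, the methoxy member shows a synchronicity of 0.99 at the transition state of the methoxy member, and the trifluoromethoxy member shows a synchronicity of 0.94 at the transition state of the trifluoromethoxy member. As for the place of the saddle point along the path, the transition state is late in both members.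

At the end of the step stand the open-chain product and carbon monoxide, and the reaction energy in electronic energy between the separate, relaxed molecules of the two sides at ωB97M-V/def2-TZVP//B3LYP-D3(BJ)/def2-SVP in the gas phase for the trifluoromethoxy member, 25.2 kcal/mol, is lower than that for the methoxy member, 32.0 kcal/mol. Back at the barriers, the barrier in electronic energy above the reactant at its lowest located minimum at B3LYP-D3(BJ)/def2-SVP in the gas phase for the trifluoromethoxy member, 44.3 kcal/mol, is lower than that for the methoxy member, 49.2 kcal/mol.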